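`CC(C)C/[C:5](C)=[S+:1]/[O-:9].N#C[C:2]#[C:8]C#N`

How does exchanging the isobutyl group on C5 for a pentafluorophenyl group alter the barrier and the transition state of this cycloaddition?

In `CC(C)C/[C:5](C)=[S+:1]/[O-:9]` the carbon C5 bears a methyl group and the isobutyl group and is double-bonded to S1, which carries O9. In `C/[C:5](c1c(F)c(F)c(F)c(F)c1F)=[S+:1]\[O-:9]` the same carbon bears a methyl group and the pentafluorophenyl group. Both molecules meet `N#C[C:2]#[C:8]C#N`, whose alkyne carbons C2 and C8 each carry a cyano group. The isobutyl member runs as `CC(C)C/[C:5](C)=[S+:1]/[O-:9].N#C[C:2]#[C:8]C#N>>CC(C)C[C@:5]1(C)[S:1][O:9][C:8](C#N)=[C:2]1C#N`, and the pentafluorophenyl member as `C/[C:5](c1c(F)c(F)c(F)c(F)c1F)=[S+:1]\[O-:9].N#C[C:2]#[C:8]C#N>>C[C@@:5]1(c2c(F)c(F)c(F)c(F)c2F)[S:1][O:9][C:8](C#N)=[C:2]1C#N`. In both, C5-C2 and O9-C8 form and close a ring of five atoms, while C5-S1 drops to a single bond and C2-C8 drops from a triple to a double bond. The varied group stands on C5, an atom that gains a bond.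

The forecaster reasoned that the rate would depend on how electron-rich the carbon-sulfur-oxygen dipole was, with the alkyne as the electron-poor partner. It reasoned that the isobutyl group would push electron density into the dipole. The pentafluorophenyl group should draw density away from C5 and should shield the site where C5-C2 must form. The forecaster expected these effects to add up to a higher barrier for the pentafluorophenyl member.

Unless something else is named, an energy here is an electronic energy at ωB97M-V/def2-TZVP on geometries from B3LYP-D3(BJ)/def2-SVP in the gas phase, and a barrier is counted from the separated molecules. On the order of the two members, the blind forecast that the isobutyl member would have the lower barrier holds: the barrier in electronic energy above the separated molecules at ωB97M-V/def2-TZVP//B3LYP-D3(BJ)/def2-SVP in the gas phase for the isobutyl member, 16.8 kcal/mol, is lower than that for the pentafluorophenyl member, 18.1 kcal/mol. The blind forecast of 2.5 kcal/mol for the gap by which the isobutyl member would lie below the other, both barriers taken in electronic energy above the separated molecules at ωB97M-V/def2-TZVP//B3LYP-D3(BJ)/def2-SVP in the gas phase, came out 1.2 kcal/mol too large, which counts as a hit. In the calculation, the barrier in electronic energy above the separated molecules at ωB97M-V/def2-TZVP//B3LYP-D3(BJ)/def2-SVP in the gas phase of the isobutyl member lies 1.3 kcal/mol below that of the pentafluorophenyl member.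

Next come the transition states, where the reacting atoms form a ring of five atoms in each member. The change stands on C5. The bond to ask about is C5-C2, and then O9-C8. For the progress of these bonds, the bond orders are of Wiberg's kind, in the IAO basis, at B3LYP-D3(BJ)/def2-SVP. The transition state is early in both members. Bond by bond, the two members are about the same in the mean share of their change in bond order that the two forming bonds have made, the share of its change in bond order that C5-C2 has made, the share of its change in bond order that O9-C8 has made and the synchronicity, all at the transition state.

The step ends at the five-membered ring, and here the reaction energy in electronic energy between the separate, relaxed molecules of the two sides at ωB97M-V/def2-TZVP//B3LYP-D3(BJ)/def2-SVP in the gas phase for the pentafluorophenyl member, -48.0 kcal/mol, is higher than that for the isobutyl member, -50.8 kcal/mol. Finally, on the method used for the geometries, the barrier in electronic energy above the separated molecules at B3LYP-D3(BJ)/def2-SVP in the gas phase for the isobutyl member, 7.7 kcal/mol, is lower than that for the pentafluorophenyl member, 8.8 kcal/mol.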